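Start with what sits on the reacting atoms. In the nitrone `C=CC[N+:2](=[CH2:1])[O-:4]` the carbon end C1 is a bare methylene group, N2 carries an allyl arm and the formal positive charge, and O4 carries the formal negative charge. In vinyl acetate `CC(=O)O[CH:7]=[CH2:3]` the carbon C7 bears the acetate oxygen, while C3 is an unsubstituted methylene end. The product `C=CC[N:2]1[CH2:1][C@@H:7](OC(C)=O)[CH2:3][O:4]1` is a saturated ring of five atoms. To get there, C1-C7 forms and O4-C3 forms, C1-N2 drops to a single bond and C7-C3 drops to a single bond. At the saddle point the reacting atoms form a ring of five atoms, and the approach treated is the exo one.

How high should the climb be? The forecaster reasoned that the acetate oxygen would feed electron density into the alkene. It reasoned that the ester carbonyl would pull part of that donation back, so that the alkene should be only a middling partner for the nitrone. From this the forecaster expected a barrier typical of a simple nitrone with an unactivated alkene. For the reaction energy, the forecaster argued that trading two pi bonds for two sigma bonds should release plenty of energy. It thought that the loss of the nitrone's own stabilisation and the closing of the ring would take some of this back.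

A convention comes before any number: what follows is electronic energy at ωB97M-V/def2-TZVP on geometries from B3LYP-D3(BJ)/def2-SVP in the gas phase wherever nothing else is named, with each barrier counted from the separated molecules. For the saddle point the calculation gives a 13.2 kcal/mol barrier in electronic energy above the separated molecules at ωB97M-V/def2-TZVP//B3LYP-D3(BJ)/def2-SVP in the gas phase. The blind forecast of 15.5 kcal/mol for the barrier in electronic energy above the separated molecules at ωB97M-V/def2-TZVP//B3LYP-D3(BJ)/def2-SVP in the gas phase was 2.3 kcal/mol too high. The isoxazolidine comes with a -36.1 kcal/mol reaction energy in electronic energy between the separate, relaxed molecules of the two sides at ωB97M-V/def2-TZVP//B3LYP-D3(BJ)/def2-SVP in the gas phase. On that side of the step, the blind forecast of -26.0 kcal/mol for the reaction energy in electronic energy between the separate, relaxed molecules of the two sides at ωB97M-V/def2-TZVP//B3LYP-D3(BJ)/def2-SVP in the gas phase was 10.1 kcal/mol too high.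

The same saddle point can be quoted in other kinds of energy. With zero-point energy included one has a 14.7 kcal/mol barrier in electronic energy with zero-point energy above the separated molecules at ωB97M-V/def2-TZVP//B3LYP-D3(BJ)/def2-SVP in the gas phase. As for enthalpy, going from electronic energy to enthalpy at B3LYP-D3(BJ)/def2-SVP in the gas phase moves the barrier, counted from the separated molecules, by 0.8 kcal/mol, which counts as about the same. The free energy is another matter: going from electronic energy to free energy (harmonic, 1 atm) at B3LYP-D3(BJ)/def2-SVP in the gas phase raises the barrier, counted from the separated molecules, by 14.4 kcal/mol. With the low modes treated after Grimme the result is a 28.5 kcal/mol barrier in free energy (low modes after Grimme, 1 atm) above the separated molecules at ωB97M-V/def2-TZVP//B3LYP-D3(BJ)/def2-SVP in the gas phase. The standard state of a free energy for dissolved species is a fixed concentration of one mole per litre for each species, in place of a fixed gas pressure. On that footing the step has a 26.6 kcal/mol barrier in free energy (low modes after Grimme, 1 M) above the separated molecules at ωB97M-V/def2-TZVP//B3LYP-D3(BJ)/def2-SVP in the gas phase.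

Last, the level of theory: on the geometries optimised at B3LYP-D3(BJ)/def2-SVP, the saddle point's and those of the minima on both sides, the barrier in electronic energy above the separated molecules in the gas phase comes to 8.4 kcal/mol at B3LYP-D3(BJ)/def2-SVP, 14.8 kcal/mol at B3LYP/6-31G(d), 13.0 kcal/mol at B3LYP-D3(BJ)/def2-TZVP, 7.0 kcal/mol at PBE0-D3(BJ)/def2-SVP and 13.2 kcal/mol at ωB97M-V/def2-TZVP.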